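How close can somebody come to this reaction from the drawn structures alone?

Begin with what the forecaster could see, and what not. It saw no number of the calculation. It did see the two structures, the bonds that change, the level, the medium and what was asked. The drawing it worked from is this: `FC(F)(F)[C:7]([CH:3]=[CH2:5])=[CH2:1].Clc1ccccc1[CH:9]=[O:4]>>FC(F)(F)[C:7]1=[CH:3][CH2:5][O:4][C@@H:9](c2ccccc2Cl)[CH2:1]1`. The step drawn here, read from left to right, is a hetero-Diels-Alder reaction of a diene with a heterodienophile. Partner A is `[CH2:5]=[CH:3][C:7](=[CH2:1])C(F)(F)F`, which bears C1, C3, C5 and C7, and partner B is `[O:4]=[CH:9]c1ccccc1Cl`, which bears O4 and C9.

Let us read that drawing slowly. On the left, C1 and C5 are the two methylene ends of partner A. C7 carries the trifluoromethyl group, and C3 stands between C7 and C5. In partner B, C9 is the aldehyde carbon, attached to the chlorinated benzene ring, and O4 is its oxygen. On the right, two bonds form, C1-C9 and C5-O4. The new ring has six atoms: C1, C7, C3, C5, O4 and C9. Inside it, C7-C3 rises to a double bond. C1-C7, C3-C5 and C9-O4 each drop to a single bond.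

Now follow the forecaster's reasoning. The forecaster reasoned that an unactivated aldehyde would be a poor dienophile. It argued that the trifluoromethyl group would lower the electron richness of the diene. The forecaster judged that the chlorine on the ring would offer some inductive activation of the carbonyl carbon, but it thought this would be slight. The forecaster concluded that the step would be thermally demanding.

For the two forming bonds, the forecaster pictured C9 as the electrophilic partner and, probably mistakenly, C1 as the nucleophilic end of the diene; with the trifluoromethyl group on C7, that end is more likely C5. It reasoned that carbon-carbon bond formation should run ahead of carbon-oxygen bond formation, and it thought that the small radius of oxygen would show in the carbon-oxygen distance. The forecaster concluded that C1-C9 would be the shorter of the two forming bonds and the more advanced. Last, the forecaster weighed the reaction energy against the barrier and concluded that the transition state would be central.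

Now to the calculation, where energies are given in electronic energy at ωB97M-V/def2-TZVP//B3LYP-D3(BJ)/def2-SVP in the gas phase and a barrier is counted from the separated molecules, unless something else is named. Start with the price of bending the two partners into shape: the electronic distortion energy of partner A at B3LYP-D3(BJ)/def2-SVP in the gas phase, 26.8 kcal/mol, is larger than that of partner B, 10.8 kcal/mol. Set against that stands an electronic interaction energy of -19.2 kcal/mol between the two distorted partners at the transition state at B3LYP-D3(BJ)/def2-SVP in the gas phase. The orbitals of the separated partners offer two possible pairings, and the gap from the HOMO of partner A to the LUMO of partner B at B3LYP-D3(BJ)/def2-SVP, 5.0 eV, is smaller than the gap from the HOMO of partner B to the LUMO of partner A at B3LYP-D3(BJ)/def2-SVP, 5.6 eV.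

How high does the saddle point stand?

One set of structures, the saddle point and the minima on both sides as optimised at B3LYP-D3(BJ)/def2-SVP, gives a barrier in electronic energy above the separated molecules in the gas phase of 18.4 kcal/mol at B3LYP-D3(BJ)/def2-SVP, 21.4 kcal/mol at M06-2X/6-31G(d), 19.2 kcal/mol at PBE0-D3(BJ)/def2-TZVP, 22.6 kcal/mol at ωB97X-D/def2-SVP and 24.5 kcal/mol at ωB97M-V/def2-TZVP. The blind forecast of 31.0 kcal/mol for the barrier in electronic energy above the separated molecules at ωB97M-V/def2-TZVP//B3LYP-D3(BJ)/def2-SVP in the gas phase turned out 6.5 kcal/mol too high. For the whole step, from the two partners to the new ring, the calculation arrives at a reaction energy of -29.7 kcal/mol at ωB97M-V/def2-TZVP//B3LYP-D3(BJ)/def2-SVP in the gas phase, in electronic energy, between the separate, relaxed molecules of the two sides.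

Next, look at the saddle point itself. This is the exo path, and the reacting atoms there form a ring of six atoms. The structure has a single imaginary frequency of 532i cm-1, and the path runs in one stage.

Take the carbon-carbon bond now. The optimised saddle point has C1-C9 measuring 2.14 Å at the transition state, and the finished ring has C1-C9 measuring 1.54 Å at the product end of the path. The blind forecast of 2.05 Å for C1-C9 at the transition state turned out 0.09 Å too short, which counts as a hit.

The carbon-oxygen bond comes next. The same structure has C5-O4 measuring 1.94 Å, and the finished ring has C5-O4 measuring 1.41 Å at the product end of the path. The blind forecast of 2.25 Å for C5-O4 at the transition state turned out 0.31 Å too long. The forecast that C1-C9 would be the shorter of the two forming bonds does not hold.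

Lengths are one measure, and electrons give another. By bond order is meant the Wiberg bond order in the IAO basis, by charge the IAO charge, at B3LYP-D3(BJ)/def2-SVP. Across the pair, partner A has given up 0.18 e of charge at the transition state, and partner B has taken up 0.18 e of charge at the transition state.

How far have the bonds come at this point? Within the old diene the calculation places a bond order of 1.40 for C7-C3 at the transition state, a bond order of 1.41 for C1-C7 and a bond order of 1.42 for C3-C5. The carbonyl group shows a bond order of 1.42 for C9-O4. For the new bonds, the bond order of C1-C9 at the transition state, 0.41, and that of C5-O4, 0.42, are about the same. C1-C9 has made 42% of its change in bond order at the transition state, and C5-O4 has made 43% of its change in bond order. Put as one figure, the two forming bonds have made 43% of their change in bond order on average. The blind forecast that the transition state would be central holds: the transition state is central.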